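A pyrazole ring with a tert-butyl group on nitrogen is joined by a single bond to a benzene ring, and that benzene ring reaches through an ether oxygen to a second benzene ring carrying the sulfonamide arm. Here is the molecule: `[c:2]1([c:4](-[c:10]2[c:6]([CH3:7])nn([cH:3]2)C(C)(C)C)[cH:1]c(Cl)cc1)[O:5]c1cc(c(cc1Cl)S(Nc1scnn1)(=O)=O)F` The moving part is the bond C10-C4, with the pyrazole on one side and the first benzene ring on the other. The step is a turn around the bond between two aromatic rings, through the plane. Around C10-C4, C6 bears a methyl group, C3 bears a hydrogen, C2 bears an ether oxygen and C1 bears a hydrogen. At the transition state C6 faces C1 and C3 faces C2. Both energies and geometries come from a neural network potential named OrbMol v2.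

Before any numbers, the forecaster saw only the drawing and the motion, and reasoned that a link between a five-membered and a six-membered ring gained little from flatness, leaving sterics to set the twist. Each ring, the forecaster noted, had one crowded and one more open side. The pairing of the methyl with H1 and of H3 with O5 looked favourable, as it spared the worse meeting of methyl and ether oxygen. The main cost was placed in the methyl against H1, softened by the outward splay of the exterior angles of the five-membered ring. The contact of H3 with O5 was taken as about neutral, as H3 sat on a carbon next to the nitrogen bearing the tert-butyl group and seemed acidic enough for a weak attraction. Recovered conjugation and bending angles counted as further relief, and the tert-butyl group and sulfonamide arm were expected to matter little. At the start, the two ortho substituents were pictured holding the rings well apart, though a bit less than in a true biphenyl.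

Now the calculation. The potential imitates ωB97M-V/def2-TZVPD. The twist about C10-C4 goes from about 35° through 1° at the saddle point to about 35°. The torsion angle C6-C10-C4-C2 is -178° at the saddle. C10-C4 keeps the value 1.47 Å from start to end. The angle C6-C10-C4 goes from 128° in the first minimum to 129° at the saddle point and to 128° in the second minimum. On the edge where C6 faces C1, the closest contact at the transition state is H7···H1 at 2.13 Å. Where C3 passes C2, H3···O5 closes to 2.22 Å at the saddle. Energies are gas-phase electronic energy, counted from the first minimum. The calculation gives a 1.6 kcal/mol barrier. One initial conformer stands behind the barrier. The end lies at 0.1 kcal/mol against the start, which counts as level. The passage with C6 facing C2 was not computed. On to the verdicts: the guess of 3.5 kcal/mol for the barrier was 1.9 kcal/mol too high. The guess for the twist at the start, 48°, lay about 13° too wide.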